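`C[C:8]#[N+:9][CH2-:5].C[C:3]#[C:2]c1ccccc1>>C[C:8]1=[N:9][CH2:5][C:3](C)=[C:2]1c1ccccc1`

`C[C:8]#[N+:9][CH2-:5].CC[C:2]#[C:3]C>>CC[C:2]1=[C:3](C)[CH2:5][N:9]=[C:8]1C`

Read from left to right, both reactions drawn here are of one class: each is a 1,3-dipolar cycloaddition of a nitrile ylide to an alkyne.

Both the phenyl member and the ethyl member start from one and the same nitrile ylide, `[CH2-:5][N+:9]#[C:8]C`. Its reacting atoms are C5, a methylene end with a formal negative charge; N9, with a formal positive charge; and C8, which is triply bonded to N9 and carries a methyl group. Each member pairs this ylide with an internal alkyne: `C[C:3]#[C:2]c1ccccc1` in the phenyl member, `C[C:3]#[C:2]CC` in the ethyl member. In each alkyne a triple bond joins C2 to C3, and C3 carries a methyl group. In both reactions two bonds form, C8-C2 and C5-C3, and no bond breaks. C2-C3, triple in the alkyne, is a double bond in the product. The one group that differs sits on C2: a phenyl ring in the phenyl member, an ethyl group in the ethyl member. It stands directly on a reacting atom, the alkyne carbon that gains the bond to C8, and next to C3, the atom that gains the bond to C5. The products are `C[C:8]1=[N:9][CH2:5][C:3](C)=[C:2]1c1ccccc1` for the phenyl member and `CC[C:2]1=[C:3](C)[CH2:5][N:9]=[C:8]1C` for the ethyl member. Each is a five-membered ring of four carbon atoms and one nitrogen atom. Within that ring, C8 is double-bonded to N9, and C5 is a methylene group between N9 and C3.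

A barrier means, for both members, the height above the separated molecules; no lower barrier is named where the two lie within 1.0 kcal/mol; the numbers compared are electronic energies at B3LYP-D3(BJ)/def2-SVP; the energies in both media rest on the geometries optimised in the gas phase.

In the gas phase the calculation gives 6.7 kcal/mol for the phenyl member and 8.9 kcal/mol for the ethyl member: the phenyl member has the lower barrier, by 2.2 kcal/mol.

The barriers in a conductor-like polarizable continuum model of acetonitrile are 8.6 kcal/mol for the phenyl member and 10.7 kcal/mol for the ethyl member, a gap of 2.1 kcal/mol with the phenyl member as the lower.

The phenyl member's barrier moves by +1.9 kcal/mol from the gas phase to the conductor-like model of acetonitrile, the ethyl member's by +1.8 kcal/mol; the gap between the two, counted as the ethyl member's barrier less the phenyl member's, changes from +2.2 kcal/mol to +2.1 kcal/mol, by 0.1 kcal/mol.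

For the 242 pairs counted in this class, which 245 reactions make up, by size, the median move is 1.8 kcal/mol for a barrier and 0.4 kcal/mol for a gap, and eight gaps of ten move by 0.8 kcal/mol or less; of the 167 pairs with a called gap in the gas phase the order is the same in the conductor-like model of acetonitrile for 154, the other way round for none and too close to call for 13; the class's count takes in this pair too.

Should a further pair of this class come up, the gap in the gas phase carries over to the conductor-like model of acetonitrile as it is, within 0.8 kcal/mol in eight cases of ten; against a gap's 0.4 kcal/mol, a barrier's own median move is 1.8 kcal/mol: twice as much or more; none of these numbers says how accurate the continuum model is.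

This pair's own move of the gap, 0.1 kcal/mol, lies within the 0.8 kcal/mol that covers eight cases of ten; the phenyl member has the lower barrier in the gas phase and in the conductor-like model of acetonitrile alike: the order holds.

How often such an estimate holds was counted on some computed cases of the class; for further cases it may hold less often.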